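`C[B:1](C)[CH2:3][C:5](c1cccc(C#N)c1)=[O:7]`

B1-O7 has to be made and B1-C3 has to be broken in `C[B:1](C)[CH2:3][C:5](c1cccc(C#N)c1)=[O:7]>>C[B:1](C)[O:7][C:5](c1cccc(C#N)c1)=[CH2:3]`. The step drawn here, read from left to right, is a 1,3-shift of boron from carbon to oxygen in an alpha-boryl ketone.

The reactant, `C[B:1](C)[CH2:3][C:5](=[O:7])c1cccc(C#N)c1`, is a single neutral molecule with no formal charge on any atom. Its boron, B1, bears three carbon substituents: two methyl groups and the methylene carbon C3. C3 carries two hydrogens and links B1 to the carbonyl carbon C5. C5 holds O7 by a double bond, and its third substituent is a six-membered benzene ring. That ring has a cyano group meta to the ring carbon joined to C5. O7 has C5 as its sole bonded neighbour in the reactant, and C3 and C5 lie between it and B1 along the chain of bonds as drawn.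

Four labelled atoms carry the change: B1, C3, C5 and O7. One bond forms, B1-O7, and one bond breaks, B1-C3. C3-C5 rises to a double bond, and C5-O7 drops to a single bond. The two methyl groups stay on B1, the two hydrogens stay on C3, and the ring with its cyano group stays on C5. As drawn, no second molecule takes part. What is new in the product, `[CH2:3]=[C:5]([O:7][B:1](C)C)c1cccc(C#N)c1`, is the B1-O7 bond and the C3-C5 double bond: B1 now bears two methyl groups and O7, O7 links B1 to C5, and C3 is a terminal methylene.

Barriers from the reactant at its lowest located minimum, in electronic energy, in the gas phase, on geometries optimised at B3LYP-D3(BJ)/def2-SVP. At B3LYP-D3(BJ)/def2-SVP this step's barrier is 10.2 kcal/mol, at B3LYP-D3(BJ)/def2-TZVP 11.9 kcal/mol: a move by +1.7 kcal/mol. Of its class 64 steps are computed alike: for them that move has a median of +1.4 kcal/mol, and eight of ten lie between +0.7 kcal/mol and +1.7 kcal/mol: this step lies at the upper edge of that span. The barrier at B3LYP-D3(BJ)/def2-SVP with the class's median added came within 0.7 kcal/mol of the barrier at B3LYP-D3(BJ)/def2-TZVP in eight of ten or more of these steps: allow for as much on a next step of the class. For this step the sum is 11.6 kcal/mol and the barrier at B3LYP-D3(BJ)/def2-TZVP 11.9 kcal/mol: 0.3 kcal/mol apart, within the allowance; taken as it is, the barrier at B3LYP-D3(BJ)/def2-SVP misses that at B3LYP-D3(BJ)/def2-TZVP by 1.7 kcal/mol; this step is one of the 64 steps counted.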